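In `C1CC1[CH2:3][OH:5].COC[N:4]=[CH2:8]>>C1CC1[CH:3]=[O:5].COC[NH:4][CH3:8]`, H3-C3 and O5-H5 have to break, and H3-C8 and H5-N4 have to form. The step drawn here, read from left to right, is an uncatalysed transfer of two hydrogens from an alcohol to an imine. The alcohol `[OH:5][CH2:3]C1CC1` carries a three-membered carbon ring. C3 is bonded to that ring and carries O5 and H3, and H5 is bonded to O5. The imine `[CH2:8]=[N:4]COC` has a methylene end, C8, double-bonded to N4, and N4 also bears a methoxymethyl group. H3 has to pass from C3 to C8, and H5 from O5 to N4. C3-O5 rises to a double bond, giving the aldehyde `O=CC1CC1`. C8-N4 drops to a single bond, giving the amine `[CH3:8][NH:4]COC`, in which C8 has become a methyl group. The ring takes part in none of the drawn bond changes.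

The saddle point of this step and the minima on both sides were optimised at B3LYP-D3(BJ)/def2-SVP, and every other level named here is a single point on those structures. How high does the saddle point stand above the two separated molecules? What does each of the other levels give on the same structures? How far does each of those barriers lie from the one at the level of the geometry?

Unless something else is named, barriers are counted from the separated molecules and given in electronic energy, in the gas phase, at B3LYP-D3(BJ)/def2-SVP. For the passage of the two hydrogens, the calculation finds a 16.5 kcal/mol barrier at B3LYP-D3(BJ)/def2-SVP in the gas phase, in electronic energy, above the separated molecules. With the basis set changed, the same structures show an 18.6 kcal/mol barrier at B3LYP-D3(BJ)/6-31G(d)//B3LYP-D3(BJ)/def2-SVP in the gas phase, in electronic energy, above the separated molecules. Next in the series stands a 22.6 kcal/mol barrier at B3LYP/def2-SVP//B3LYP-D3(BJ)/def2-SVP in the gas phase, in electronic energy, above the separated molecules. Its counterpart with the other basis set comes to a 24.7 kcal/mol barrier at B3LYP/6-31G(d)//B3LYP-D3(BJ)/def2-SVP in the gas phase, in electronic energy, above the separated molecules. Two further levels close the series, and the first of them brings a 24.5 kcal/mol barrier at M06-2X/6-31G(d)//B3LYP-D3(BJ)/def2-SVP in the gas phase, in electronic energy, above the separated molecules. The second brings a 20.5 kcal/mol barrier at PBE0-D3(BJ)/def2-TZVP//B3LYP-D3(BJ)/def2-SVP in the gas phase, in electronic energy, above the separated molecules.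

How do the products stand against the reactants at these levels? The series opens with a reaction energy of -15.2 kcal/mol at B3LYP-D3(BJ)/def2-SVP in the gas phase, in electronic energy, between the separate, relaxed molecules of the two sides, and next stands a reaction energy of -16.5 kcal/mol at B3LYP-D3(BJ)/6-31G(d)//B3LYP-D3(BJ)/def2-SVP in the gas phase, in electronic energy, between the separate, relaxed molecules of the two sides. Then come a reaction energy of -14.7 kcal/mol at B3LYP/def2-SVP//B3LYP-D3(BJ)/def2-SVP in the gas phase, in electronic energy, between the separate, relaxed molecules of the two sides and a reaction energy of -15.9 kcal/mol at B3LYP/6-31G(d)//B3LYP-D3(BJ)/def2-SVP in the gas phase, in electronic energy, between the separate, relaxed molecules of the two sides. The series closes with a reaction energy of -15.2 kcal/mol at M06-2X/6-31G(d)//B3LYP-D3(BJ)/def2-SVP in the gas phase, in electronic energy, between the separate, relaxed molecules of the two sides and a reaction energy of -13.2 kcal/mol at PBE0-D3(BJ)/def2-TZVP//B3LYP-D3(BJ)/def2-SVP in the gas phase, in electronic energy, between the separate, relaxed molecules of the two sides.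

The shifts of the barrier come in the same order of levels. For the change of basis set, set against B3LYP-D3(BJ)/def2-SVP, B3LYP-D3(BJ)/6-31G(d)//B3LYP-D3(BJ)/def2-SVP raises the barrier, counted from the separated molecules, by 2.1 kcal/mol; both barriers are in electronic energy in the gas phase. For the next level in the series, set against B3LYP-D3(BJ)/def2-SVP, B3LYP/def2-SVP//B3LYP-D3(BJ)/def2-SVP raises the barrier, counted from the separated molecules, by 6.1 kcal/mol; both barriers are in electronic energy in the gas phase. For its counterpart with the other basis set, set against B3LYP-D3(BJ)/def2-SVP, B3LYP/6-31G(d)//B3LYP-D3(BJ)/def2-SVP raises the barrier, counted from the separated molecules, by 8.2 kcal/mol (this shift includes the effect of dropping the dispersion correction); both barriers are in electronic energy in the gas phase. For the first of the two levels that close the series, set against B3LYP-D3(BJ)/def2-SVP, M06-2X/6-31G(d)//B3LYP-D3(BJ)/def2-SVP raises the barrier, counted from the separated molecules, by 8.0 kcal/mol; both barriers are in electronic energy in the gas phase. For the second of them, set against B3LYP-D3(BJ)/def2-SVP, PBE0-D3(BJ)/def2-TZVP//B3LYP-D3(BJ)/def2-SVP raises the barrier, counted from the separated molecules, by 4.0 kcal/mol; both barriers are in electronic energy in the gas phase. Outside that comparison, ωB97M-V/def2-TZVP, which benchmarks usually find more accurate, gives this step a barrier of 28.0 kcal/mol on the same geometries.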